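`[CH:5]#[CH:7].CCO[BH:4]OCC`

The bonds to be made, C5-B4 and C7-H4, and the bond to be broken, B4-H4, stand in the labelled reaction `[CH:5]#[CH:7].CCO[BH:4]OCC>>CCO[B:4](OCC)[CH:5]=[CH2:7]`. As drawn, from left to right, this step is a hydroboration of an alkyne by a free monomeric borane, boron and hydrogen adding to one side over four centres. On the left are two molecules. Ethyne, `[CH:5]#[CH:7]`, is the bare alkyne: C5 and C7 are joined by a triple bond, and each carries one hydrogen. Diethoxyborane, `CCO[BH:4]OCC`, has B4 bonded to H4 and to the oxygen atoms of two ethoxy groups. On the right stands one molecule, `CCO[B:4](OCC)[CH:5]=[CH2:7]`, the diethyl ester of ethenylboronic acid. In it B4 is bonded to C5, and H4 has passed from B4 to C7. C5-C7, triple on the left, is drawn double there. C5 carries B4 and one hydrogen; C7 carries two hydrogens, the former H4 among them. The energies are electronic, in the gas phase; each reaction energy is taken between the separate, relaxed molecules of the two sides; both levels are run on one set of geometries, from B3LYP-D3(BJ)/def2-SVP. This step's reaction energy reads -49.3 kcal/mol at B3LYP/def2-SVP and -53.4 kcal/mol at B3LYP-D3(BJ)/def2-SVP: a shift of -4.1 kcal/mol. Among the 104 steps counted for this class, the shift has a median of -5.3 kcal/mol, eight of ten from -8.0 kcal/mol to -4.2 kcal/mol; among those counted, this step lies over that span. For a further step of this class, the estimate of the reaction energy at B3LYP-D3(BJ)/def2-SVP is the value at B3LYP/def2-SVP less 5.3 kcal/mol, give or take 2.7 kcal/mol, that span's farthest reach from its median; such a margin covers the move from one level to the other and says nothing of the error left at the second. Worked on this step, -49.3 kcal/mol less 5.3 kcal/mol makes -54.6 kcal/mol, where B3LYP-D3(BJ)/def2-SVP gives -53.4 kcal/mol, a gap of 1.2 kcal/mol, inside the margin; a step beyond the span's end nearer the median can still lie inside the margin, which is the span's longer side.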